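How close does the carbonyl oxygen stand to the carbon bearing the isopropyl group when this molecule reaches the top of its barrier? Look at the step as drawn: `CC[C:1](=[O:2])[CH-:5][N+:7]#[C:9]C(C)C>>CC[c:1]1[o:2][c:9](C(C)C)[n:7][cH:5]1`. As drawn, from left to right, this step is a ring closure of a C-acyl nitrile ylide to an oxazole.

Read the left side with me. C1 carries the ethyl group and a double bond to O2. C1 is also joined to C5, a carbon with one hydrogen and a formal negative charge. C5 is joined to N7, which has a formal positive charge and a triple bond to C9, and C9 carries the isopropyl group.

What has to happen? One bond forms, C9-O2, and it closes a five-membered ring of C1, O2, C9, N7 and C5. No bond breaks as drawn. On the right side, C1-O2 drops to a single bond and C5-C1 gains double-bond character. And what becomes of the triple bond C9-N7? It drops to a double bond. Keep this question open: how much of all this has happened at the saddle point?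

Start with the distance you were asked about. The optimised saddle point has a C9-O2 distance of 2.56 Å at the transition state, and the oxazole then has a C9-O2 distance of 1.36 Å at the product end of the path. The saddle point is early.

Before we count bonds, a word on terms: by bond order is meant the Wiberg bond order in the IAO basis, by charge the IAO charge, at B3LYP-D3(BJ)/def2-SVP. How far has the ring bond come? C9-O2 has made 9% of its change in bond order at the transition state. The same structure has a bond order of 0.16 for C9-O2. Now the neighbouring bonds: the calculation finds a bond order of 1.21 for C5-C1, a bond order of 1.63 for C1-O2 and a bond order of 2.22 for C9-N7.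

Do the two atoms that meet change their charges on the way up? The path starts with O2 with a charge of -0.47 e at the reactant end of the path and C9 with a charge of 0.06 e. Then come O2 with a charge of -0.50 e at the transition state and C9 with a charge of 0.15 e.

So how high is the climb? For the energies, the level is ωB97M-V/def2-TZVP//B3LYP-D3(BJ)/def2-SVP in the gas phase, the energies are given in electronic energy and a barrier is counted from the reactant at its lowest located minimum, unless something else is named. In the calculation, the barrier in electronic energy above the reactant at its lowest located minimum in the gas phase, always with the saddle point and the minima on both sides as optimised at B3LYP-D3(BJ)/def2-SVP, comes to 1.6 kcal/mol at B3LYP-D3(BJ)/def2-SVP, 1.5 kcal/mol at B3LYP-D3(BJ)/def2-TZVP, 1.6 kcal/mol at M06-2X/6-311+G(d,p), 1.4 kcal/mol at PBE0-D3(BJ)/def2-TZVP and 0.4 kcal/mol at ωB97M-V/def2-TZVP.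

And where does the step end? Closing the ring comes with a -47.9 kcal/mol reaction energy in electronic energy between the reactant and the product, each at its lowest located minimum at ωB97M-V/def2-TZVP//B3LYP-D3(BJ)/def2-SVP in the gas phase.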